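Read from `CCO[CH2:5][C:4](=O)[CH:6]=[N+:9]=[N-:3]>>CCO[CH2:5][CH:6]=[C:4]=O.[N:9]#[N:3]`, the bond to be made is C5-C6, and the bonds to be broken are C5-C4 and C6-N9. The step drawn here, read from left to right, is a Wolff rearrangement. The reactant `CCO[CH2:5][C:4](=O)[CH:6]=[N+:9]=[N-:3]` is a diazo ketone. Its carbonyl carbon C4 is bonded to C5 and C6. C5 is a methylene carbon that carries the ethoxy group through the ether oxygen. C6 carries one hydrogen and the diazo group, in which N9 is bonded to C6 and N3 is the terminal atom, with the formal positive charge on N9 and the formal negative charge on N3. Two molecules stand on the product side. In the ketene `CCO[CH2:5][CH:6]=[C:4]=O`, C5 is bonded to C6, and C4 has its two double bonds, one to C6 and one to oxygen: C4-C6 rises to a double bond. The other product is dinitrogen, `[N:9]#[N:3]`, in which N9-N3, drawn double in the reactant, is a triple bond. Both levels are run on one set of geometries, from B3LYP-D3(BJ)/def2-SVP; reaction energies are differences between the separate, relaxed molecules of the two sides; the energies are electronic, in the gas phase. From B3LYP-D3(BJ)/def2-SVP to ωB97M-V/def2-TZVP this step's reaction energy goes from -22.2 kcal/mol to -34.0 kcal/mol; that is a shift of -11.8 kcal/mol. Within the class, over 110 counted steps, the shift has its median at -11.2 kcal/mol; -12.1 kcal/mol to -10.9 kcal/mol holds eight of ten; this step is among those counted and lies inside that span. As to a further step of the class, take 11.2 kcal/mol off its reaction energy at B3LYP-D3(BJ)/def2-SVP to estimate the one at ωB97M-V/def2-TZVP; 0.9 kcal/mol is the margin, that span's farthest reach from its median; what the margin covers is the shift's spread among the counted steps, not the error of either level. For this step the rule yields -22.2 kcal/mol less 11.2 kcal/mol, that is -33.4 kcal/mol, where ωB97M-V/def2-TZVP gives -34.0 kcal/mol, a gap of 0.6 kcal/mol, inside the margin.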